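What stands at the reacting atoms of `CC(C)(C)c1cccc[c:4]1[O:7][C:8](C)=[S:6]>>CC(C)(C)c1cccc[c:4]1[S:6][C:8](C)=[O:7]`? C4 is a carbon of a six-membered benzene ring, and the ring carbon next to it bears a tert-butyl group. C8 bears a methyl group.

The step drawn here, read from left to right, is a 1,3 shift of an aryl group from oxygen to sulfur in O-aryl thiono compounds.

What is the molecule on each side? On the left stands an aryl ester of thioacetic acid, joined through oxygen: O7 bridges the ring carbon C4 and C8, and S6 is a terminal thiocarbonyl sulfur, bonded to C8 alone. On the right stands an isomer of it, an aryl thioester joined through sulfur: S6 bridges C4 and C8, and O7 is a terminal carbonyl oxygen, bonded to C8 alone. Neither side carries a formal charge.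

Which bonds does the drawing change? At the ring, C4-S6 forms and C4-O7 breaks. At the other end of the migrating aryl group's path, O7-C8 rises to a double bond, and C8-S6 drops to a single bond.

The geometries come from B3LYP-D3(BJ)/def2-SVP and stay the same at both levels; by reaction energy is meant the difference between the reactant and the product, each at its lowest located minimum; the comparison is of electronic energies in the gas phase. At B3LYP-D3(BJ)/def2-SVP this step's reaction energy is -8.2 kcal/mol; at B3LYP-D3(BJ)/def2-TZVP it is -10.8 kcal/mol; the shift is -2.6 kcal/mol. Among the 253 steps counted for this class, the shift has its median at -2.4 kcal/mol; -2.9 kcal/mol to -2.2 kcal/mol holds eight of ten; this step is among those counted and lies inside that span. For a further step in this class, its reaction energy at B3LYP-D3(BJ)/def2-SVP less 2.4 kcal/mol stands for the one at B3LYP-D3(BJ)/def2-TZVP, give or take 0.5 kcal/mol (how far that span reaches from its median); the margin is on the shift between the two levels alone, not on how accurate either level is. Applied to this step, the rule turns -8.2 kcal/mol into -10.6 kcal/mol (less 2.4 kcal/mol); at B3LYP-D3(BJ)/def2-TZVP the calculation gives -10.8 kcal/mol; the difference, 0.2 kcal/mol, is inside the margin; if the 2.4 kcal/mol is left out, the gap comes to 2.6 kcal/mol.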